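Reading the groups at the reacting atoms straight off the drawing, `[CH3:4][OH:1].CC(C)OC[C:5](C)=[O:8]>>[CH2:4]=[O:1].CC(C)OC[C@H:5](C)[OH:8]`, the left side holds methanol and a ketone. In methanol, C4 bears O1 and three hydrogens, H4 among them, and O1 bears H1.

As drawn, from left to right, this step is an uncatalysed transfer of two hydrogens from an alcohol to a carbonyl group.

Now the ketone. Its carbonyl carbon C5 is double-bonded to O8 and bears a methyl group and a methylene group. That methylene group is joined to an ether oxygen, and the ether oxygen carries an isopropyl group. None of these atoms has a label: the methyl group, the methylene group, the ether oxygen and the isopropyl group are drawn the same on both sides of the arrow. The two unnamed hydrogens on C4 also stay where they are.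

The named atoms give the changes. H4 passes between two carbons: the H4-C4 bond breaks and the H4-C5 bond forms. H1 passes between two oxygens: the O1-H1 bond breaks and the H1-O8 bond forms. Each partner also has one carbon-oxygen bond that changes its order: C4-O1 rises to a double bond, and C5-O8 drops to a single bond. No carbon-carbon bond is made or lost anywhere in the drawing.

New on the right are formaldehyde, where C4 bears two hydrogens and a double bond to O1, and a secondary alcohol, where C5 bears the former H4 and a hydroxyl group made of O8 and the former H1 beside its methyl and methylene groups. These four different groups make C5 a stereocentre, and the drawing gives it one defined configuration.

Counted from the separated molecules; in this class two molecules meet at the saddle point; all at B3LYP-D3(BJ)/def2-SVP, geometries and harmonic frequencies too, as ideal gases at 298.15 K and 1 atm each. Added here are the changes in zero-point energy and thermal enthalpy and the entropy term, which is minus the temperature times the change in entropy. In electronic energy 22.0 kcal/mol, in free energy 31.9 kcal/mol: this reaction's correction comes to +9.9 kcal/mol. The entropy term alone comes to +13.2 kcal/mol: at the saddle point two molecules move as one unit, and free motion has turned into vibration. 91 reactions of the class are counted: their median correction is +9.7 kcal/mol, and four of five run from +8.9 kcal/mol to +10.4 kcal/mol; here it lies inside that range. A margin of 0.8 kcal/mol around the electronic barrier plus 9.7 kcal/mol took in at least four in five of these reactions: keep it for a further reaction. Here: 22.0 kcal/mol plus 9.7 kcal/mol makes 31.7 kcal/mol, against 31.9 kcal/mol computed: 0.2 kcal/mol apart, inside the margin. With the geometries unchanged, a better level, ωB97M-V/def2-TZVP, gives this step an electronic barrier of 31.2 kcal/mol.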